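Look at this drawing with me: `C1C[N+:1]([O-:2])=[CH:6]C1.C[C:5](C=O)=[CH2:3]>>C[C@:5]1(C=O)[O:2][N:1]2CCC[C@@H:6]2[CH2:3]1`. The forecaster thought of a three-atom unit in C6, N1 and O2 meeting a two-atom unit in C3 and C5. The step drawn here, read from left to right, is a 1,3-dipolar cycloaddition of a nitrone to an alkene. Partner A is `[O-:2][N+:1]1=[CH:6]CCC1`, which bears N1, O2 and C6, and partner B is `[CH2:3]=[C:5](C)C=O`, which bears C3 and C5.

Now read the structures yourself. What is on each end of the alkene? C3 is a methylene end, and C5 carries a methyl group and a formyl group. Where does the new ring come from? C6-C3 and O2-C5 are the two bonds that form, and they close a five-membered ring on C6, N1, O2, C5 and C3. That ring shares N1 and C6 with the five-membered ring of partner A. C6-N1 and C3-C5 each drop to a single bond.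

What should the two new bonds look like at the saddle point? The forecaster mistook C6 for the nucleophilic end of the dipole, which in a nitrone is the oxygen, and reasoned that the formyl group would draw electron density away from C3. It concluded that C6-C3 would be the more advanced bond. It reasoned that the methyl and formyl groups on C5 would keep O2 at a longer distance. An uneven pair of lengths was expected, with O2-C5 the longer of the two. And how high should the climb be? The forecaster argued that the formyl group would lower the vacant orbital of the alkene and that the cyclic nitrone would be a fairly reactive dipole. Where should the saddle point sit on the path? The forecaster judged that forming bonds at those distances would point to a central transition state.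

Now you can turn to the calculation. The transition state here is the exo one, with the carbonyl group on C5 s-cis. The optimised structure has a single imaginary frequency of 464i cm-1, and in that motion C6-C3 makes up 87% of the stretching of the two forming bonds in the imaginary mode.

Take the carbon-carbon bond next. The structure places C6-C3 at 2.00 Å at the transition state, and then comes C6-C3 at 1.54 Å at the product end of the path. The blind forecast of 2.20 Å for C6-C3 at the transition state turned out 0.20 Å too long.

On the oxygen side, the same structure carries O2-C5 at 2.29 Å, and then comes O2-C5 at 1.44 Å at the product end of the path. The blind forecast of 2.36 Å for O2-C5 at the transition state turned out 0.07 Å too long, which counts as a hit.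

How far have the bonds come? Charges are IAO charges and bond orders are Wiberg bond orders in the IAO basis, at B3LYP-D3(BJ)/def2-SVP. The two new bonds stand at C6-C3 with a bond order of 0.49 at the transition state and O2-C5 with a bond order of 0.25. Around the ring you find C6-N1 with a bond order of 1.27, C3-C5 with a bond order of 1.42 and O2-N1 with a bond order of 1.27. Measured along the way, C6-C3 has covered 50% of the way to its product bond order, and O2-C5 has covered 27% of the way to its product bond order. On average the two forming bonds stand at 38% of their change in bond order. The blind forecast that the transition state would be central does not hold: the saddle point is early. The path has a single stage, and along the path C6-C3 changes before O2-C5.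

What passes between the partners? Partner A has given up 0.08 e of charge at the transition state, and partner B has taken up 0.08 e of charge at the transition state. Of the two orbital gaps, the gap from the HOMO of partner A to the LUMO of partner B at B3LYP-D3(BJ)/def2-SVP, 3.9 eV, is smaller than the gap from the HOMO of partner B to the LUMO of partner A at B3LYP-D3(BJ)/def2-SVP, 6.7 eV.

Now the energies, and you need one convention for them: what follows is electronic energy at ωB97X-D/def2-TZVP on geometries from B3LYP-D3(BJ)/def2-SVP in the gas phase, with each barrier counted from the complex of the two partners, wherever nothing else is named. What does it cost to bring the two partners into this shape? The 14.5 kcal/mol of electronic energy to distort partner A, the 13.5 kcal/mol of electronic energy to distort partner B and the electronic interaction energy of -23.3 kcal/mol between them add up to the barrier of 4.7 kcal/mol in electronic energy above the separated molecules at B3LYP-D3(BJ)/def2-SVP in the gas phase. Between the partners, the electronic distortion energy of partner A at B3LYP-D3(BJ)/def2-SVP in the gas phase, 14.5 kcal/mol, and that of partner B, 13.5 kcal/mol, are about the same.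

The step as a whole comes with a reaction energy of -19.7 kcal/mol between the minima at the two ends of the path, in electronic energy at ωB97X-D/def2-TZVP//B3LYP-D3(BJ)/def2-SVP in the gas phase.

And the climb from the complex of the two partners? The calculation gives a barrier that comes to 18.0 kcal/mol above the complex of the two partners, in electronic energy at ωB97X-D/def2-TZVP//B3LYP-D3(BJ)/def2-SVP in the gas phase. The blind forecast of 14.0 kcal/mol for the barrier in electronic energy above the complex of the two partners at ωB97X-D/def2-TZVP//B3LYP-D3(BJ)/def2-SVP in the gas phase turned out 4.0 kcal/mol too low.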